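`CC(C)O[C:5](=[O:2])[CH:9]=[C:3]=[O:7].Cl[C:1]#[CH:6]>>CC(C)O[c:5]1[o:2][c:1](Cl)[cH:6][c:3](=[O:7])[cH:9]1`

`CC(C)O[C:5](=[O:2])[CH:9]=[C:3]=[O:7].C[C:1]#[CH:6]>>CC(C)O[c:5]1[o:2][c:1](C)[cH:6][c:3](=[O:7])[cH:9]1`

The two reactions drawn here belong to one class: read from left to right, each is a [4+2] cycloaddition of an alpha-oxoketene with an alkyne to a 4H-pyran-4-one.

Both reactions start from the same ketene partner. It is an isopropyl ester whose carbonyl carbon C5, double-bonded to O2, is joined to C9, which carries one hydrogen; C9 is double-bonded to C3, and C3 is double-bonded to O7. The other molecule is a terminal alkyne, with a triple bond between C1 and C6 and a hydrogen on C6. In the chloro member and the methyl member alike, two new bonds form: O2-C1 and C3-C6. The ketene partner brings the four-atom chain O2, C5, C9, C3, the alkyne brings C1 and C6, and a six-membered ring closes. No bond breaks outright. Within the ring, O2-C5 drops to a single bond, C9-C3 drops to a single bond, C5-C9 rises to a double bond, and C1-C6 goes from a triple to a double bond. The one change is the group on C1: a chlorine atom in the chloro member, a methyl group in the methyl member. That group sits directly on a reacting atom, the one that gains the bond to O2. The products are two pyranones that carry chlorine or methyl on C1, next to the ring oxygen O2.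

The two barriers have the same kind of zero: the separated molecules; no lower barrier is named where the two lie within 1.0 kcal/mol; the energies at both levels rest on the geometries optimised at B3LYP-D3(BJ)/def2-SVP; all barriers here are electronic energies in the gas phase.

The chloro member's barrier stands at 17.4 kcal/mol and the methyl member's at 14.8 kcal/mol at B3LYP-D3(BJ)/def2-SVP; the methyl member's is the lower by 2.6 kcal/mol.

The barriers at ωB97M-V/def2-TZVP are 25.2 kcal/mol for the chloro member and 22.6 kcal/mol for the methyl member: the two lie 2.6 kcal/mol apart, and the methyl member has the lower barrier.

The change from B3LYP-D3(BJ)/def2-SVP to ωB97M-V/def2-TZVP moves the chloro member's barrier by +7.8 kcal/mol and the methyl member's by +7.8 kcal/mol: taken as the methyl member's barrier less the chloro member's, the gap is -2.6 kcal/mol before the change and after, the same to the tenth.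

Taking the counted pairs of the class together, 299 pairs of 216 reactions, the median size of a barrier's move is 7.6 kcal/mol, that of a gap's move 0.5 kcal/mol; 0.9 kcal/mol or less is the move of eight gaps in ten; the order that is called at B3LYP-D3(BJ)/def2-SVP, in 196 pairs, stands at ωB97M-V/def2-TZVP in 168, is turned round in none and is too close to call in 28; the count takes in this pair too.

Should a further pair of this class come up, the gap at ωB97M-V/def2-TZVP is estimated as the gap at B3LYP-D3(BJ)/def2-SVP, plus or minus 0.9 kcal/mol in eight cases of ten; a single barrier is another matter: its median move, 7.6 kcal/mol, is at least twice the gap's, 0.5 kcal/mol; these numbers leave aside how near either level comes to the truth.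

The gap of this pair moves by 0.0 kcal/mol, which lies within the 0.9 kcal/mol that covers eight cases of ten; the methyl member has the lower barrier at B3LYP-D3(BJ)/def2-SVP and at ωB97M-V/def2-TZVP alike: the order holds.

How often such an estimate holds was counted on some computed cases of the class; for further cases it may hold less often.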